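What does trading a methyl group for an acetamido group on the alkene do to this ring closure? The methyl member is drawn as `O=C1CC[N+:2](=[CH2:6])[N-:5]1.C[CH:4]=[CH2:7]>>C[C@@H:4]1[N:5]2C(=O)CC[N:2]2[CH2:6][CH2:7]1`. In the dipole `O=C1CC[N+:2](=[CH2:6])[N-:5]1`, N2 carries the positive charge and the double bond to the methylene carbon C6, and N5, its neighbour in the ring, carries the negative charge. On the alkene `C[CH:4]=[CH2:7]`, C4 bears the methyl group and C7 is the methylene end. The acetamido member uses the same dipole, and its alkene `CC(=O)N[CH:4]=[CH2:7]` has the acetamido group, attached through nitrogen, on C4. Nothing else differs.

Two bonds form: N5-C4 at the carbon that bears the group, and C6-C7 at the methylene end next to it. C6-N2 drops to a single bond, and C7-C4 drops to a single bond too. The changed group sits directly on a reacting atom.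

That leaves plain questions for a chemist planning this reaction. What happens to the barrier? How far has each new bond come at the transition state? How evenly do the two bonds form? Where does each reaction end?

For the energies, the level is ωB97M-V/def2-TZVP//B3LYP-D3(BJ)/def2-SVP in the gas phase, the energies are given in electronic energy and a barrier is counted from the separated molecules, unless something else is named. The members are compared by their endo transition states, and the exo ones are left out. On the barrier, going from the methyl member to the acetamido member lowers the barrier in electronic energy above the separated molecules at ωB97M-V/def2-TZVP//B3LYP-D3(BJ)/def2-SVP in the gas phase by 5.5 kcal/mol, from 10.1 kcal/mol to 4.6 kcal/mol.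

For the bonds, bond orders are Wiberg bond orders in the IAO basis, at B3LYP-D3(BJ)/def2-SVP. In the calculation, the transition state is early in both members. The group stands on C4. The bond to look at is N5-C4. N5-C4 has covered 26% of the way to its product bond order at the transition state of the methyl member, and N5-C4 has covered 21% of the way to its product bond order at the transition state of the acetamido member.

Then comes C6-C7, at the methylene end, and the overall progress of the two new bonds. Here the two members are about the same in the mean share of their change in bond order that the two forming bonds have made and the share of its change in bond order that C6-C7 has made, all at the transition state. Within the acetamido member, C6-C7 is further along than N5-C4 at the transition state of the acetamido member.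

How evenly are the two bonds being made? The computed answer is that the synchronicity at the transition state of the methyl member, 0.77, is larger than that at the transition state of the acetamido member, 0.63.

Now the end of the path, once the new ring is closed. Here the reaction energy in electronic energy between the separate, relaxed molecules of the two sides at ωB97M-V/def2-TZVP//B3LYP-D3(BJ)/def2-SVP in the gas phase for the methyl member, -46.7 kcal/mol, is lower than that for the acetamido member, -43.1 kcal/mol.

Another pair of barriers completes the comparison: the barrier in electronic energy above the separated molecules at B3LYP-D3(BJ)/def2-SVP in the gas phase for the acetamido member, -2.4 kcal/mol, is lower than that for the methyl member, 4.7 kcal/mol.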